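Which groups sit on the reacting atoms? The reaction as drawn is `[CH:7]#[N+:1][S-:2].CC(=O)c1ccc([C:4]#[CH:6])cc1>>CC(=O)c1ccc(-[c:4]2[cH:7][n:1][s:2][cH:6]2)cc1`. The step drawn here, read from left to right, is a 1,3-dipolar cycloaddition of a nitrile sulfide to an alkyne.

What does the left-hand molecule carry? `[CH:7]#[N+:1][S-:2]` is a chain of three atoms: C7, N1 and S2, in that order. C7 carries one hydrogen and is joined to N1 by a triple bond. N1 stands in the middle of the chain, has a formal positive charge and bears no further group. S2 is the other end of the chain, has a formal negative charge and bears no group at all.

What does the right-hand molecule carry? `CC(=O)c1ccc([C:4]#[CH:6])cc1` is a terminal alkyne, with its triple bond between C4 and C6. C6 carries one hydrogen. C4 carries a benzene ring, and that ring has an acetyl group at the position para to C4. The benzene ring is the one substituent on the two alkyne carbons, and the acetyl group stands at its far side, on no reacting atom.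

Which bonds change, and between which atoms? Two bonds form. C7-C4 forms between the carbon end of the chain and the alkyne carbon that bears the benzene ring. S2-C6 forms between the sulfur end of the chain and the alkyne carbon that bears the hydrogen. C7-N1 and C4-C6 are each drawn triple on the left of the arrow, and neither is triple in the product. No bond breaks as drawn.

What is new in the product? `CC(=O)c1ccc(-[c:4]2[cH:7][n:1][s:2][cH:6]2)cc1` holds a five-membered ring of three carbons, one nitrogen and one sulfur, with the nitrogen and the sulfur adjacent. C4 now bears the acetyl-substituted benzene ring, C6 and C7 each keep their hydrogen, and N1 and S2 are drawn with no formal charge and bear nothing outside the ring.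

Both barriers count from the separated molecules, at B3LYP-D3(BJ)/def2-SVP in the gas phase, with geometries and harmonic frequencies of that level; in this class two molecules meet at the saddle point.

Vibrations keep half a quantum each even at absolute zero: the zero-point energy; its change on the way to the saddle point goes into the barrier.

In electronic energy 6.7 kcal/mol, with zero-point energy 7.5 kcal/mol: this reaction's correction comes to +0.8 kcal/mol.

Over 337 counted reactions of the class: a median of +0.5 kcal/mol, +0.3 kcal/mol to +0.8 kcal/mol for four in five.

Adding 0.5 kcal/mol to the electronic barrier of each of these reactions gave the one with zero-point energy to within 0.3 kcal/mol in at least four cases in five: the margin to keep.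

Here: 7.2 kcal/mol by the sum, 7.5 kcal/mol by the calculation: 0.3 kcal/mol apart, inside the margin.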